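A: Start with the groups beside the moving part of this molecule. `[nH]1c(C)[n:2][c:6]2c(c1=O)c([n:7][n:9]2-[c:5]1[cH:4]ccc([c:3]1[Cl:1])Cl)SC`

B: The moving part is N9-C5, the bond from a fused bicycle to a dichlorophenyl ring. Of the four atoms beside the axis, C3 bears a chlorine, C4 bears a hydrogen, C6 belongs to a fused ring and N7 is bare.

A: Further out, the bicycle carries a methylthio group on the carbon bonded to N7, a methyl group on the carbon bonded to N2, and a carbonyl beside a ring nitrogen bearing hydrogen. The second chlorine sits on the ring carbon bonded to C3. What kind of motion is this?

B: No bond forms or breaks: this is a biaryl-type turn through the plane. At the top of the barrier C6 faces C4 and N7 faces C3.

A: Where do the numbers come from?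

B: The origin of both energies and geometries is a neural network potential named OrbMol v2. Before those numbers came a blind forecast, made from the drawing alone.

A: The forecaster saw only mild crowding, with a lone ortho chlorine on the aryl ring and no hydrogen on the bicycle side aimed back at it. In the flat form in question, Cl1 lay against N7, the smallest partner on offer, and the forecaster took the cost to be mainly repulsion between the lone pairs of chlorine and nitrogen. The neighbouring chlorine was thought to add a little to that cost by stopping Cl1 from bending away. On the far side, H4 pointed toward N2 in a weakly attractive contact that paid back part of the penalty, while conjugation gave only a faint pull toward the plane. The forecaster therefore pictured a minimum that was clearly twisted yet well short of perpendicular. The barrier through this favourable flat arrangement was judged to be small.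

B: Now the calculation. The potential imitates ωB97M-V/def2-TZVPD. The path runs from the starting form over the top of the barrier to the final form. Barriers start from the first minimum, as gas-phase electronic energy. Along that path the calculation shows a barrier of 9.6 kcal/mol. One initial conformer underlies the barrier.

A: How did the forecast of the barrier fare?

B: The guess of 4.0 kcal/mol for the barrier lay 5.6 kcal/mol too low. The end lies at 0.2 kcal/mol against the start, which counts as level.

A: What did the twist do along the path?

B: The twist about N9-C5 is about 65° in the starting form, 0° at the top of the barrier and about 65° in the final form. The guess for the twist at the start, 56°, lay about 9° too narrow. The dihedral angle C6-N9-C5-C3 measures -179° at the top of the barrier.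

A: Which contacts tighten as the rings pass?

B: At the top of the barrier, where C6 meets C4, N2···H4 is down to 2.07 Å. Where N7 passes C3, N7···Cl1 closes to 2.81 Å at the top of the barrier.

A: Do the axis bond and the ring angle give way?

B: N9-C5 stands at 1.43 Å at the top of the barrier, against 1.42 Å in the starting form and 1.42 Å in the final form. In the starting form the angle N9-C5-C4 is 119°, at the top of the barrier 118°, in the final form 119°.

A: Which passage stayed outside this calculation?

B: A second flat form, C6 beside C3, was left out.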